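`c1coc([C:9]2=[CH:6][CH2:2][C:3](=[O:4])[CH2:1]2)n1`

Notes on one saddle point, for when I come back to this.

Two bonds have to break, C2-C3 and C1-C3, and as drawn none forms. Both are ring bonds at the carbonyl carbon C3 of the five-membered ketone `c1coc([C:9]2=[CH:6][CH2:2][C:3](=[O:4])[CH2:1]2)n1`. C1 and C2 are the two methylene carbons on either side of C3, and C9, which carries the oxazole ring, is double-bonded to C6. Once C3 has lost both ring bonds, it leaves with O4 as carbon monoxide, `[O+:4]#[C-:3]`, and C3-O4 rises to a triple bond. What stays behind is the open chain C1, C9, C6, C2, with the oxazole ring still on C9. In that chain C9-C1 rises to a double bond, C2-C6 rises to a double bond, and C6-C9 drops to a single bond. The result is the diene `c1coc([C:9]([CH:6]=[CH2:2])=[CH2:1])n1`.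

The open questions are plain ones. How high does the saddle point stand above the ketone? How far does that number differ from level to level? And what separates the two sides of the step at each level?

The saddle point and the minima on both sides were optimised at B3LYP-D3(BJ)/def2-SVP, and every other level here is a single point on those geometries. Unless something else is named, an energy here is an electronic energy at B3LYP-D3(BJ)/def2-SVP in the gas phase, and a barrier is counted from the reactant at its lowest located minimum.

For the ketone losing carbon monoxide, the calculation has a barrier in electronic energy above the reactant at its lowest located minimum at B3LYP-D3(BJ)/def2-SVP in the gas phase that comes to 53.2 kcal/mol. Leaving the dispersion term out gives a barrier in electronic energy above the reactant at its lowest located minimum at B3LYP/def2-SVP//B3LYP-D3(BJ)/def2-SVP in the gas phase that comes to 54.0 kcal/mol. With the dispersion term kept, one change of basis set gives a barrier in electronic energy above the reactant at its lowest located minimum at B3LYP-D3(BJ)/6-31G(d)//B3LYP-D3(BJ)/def2-SVP in the gas phase that comes to 51.5 kcal/mol. A second change of basis set gives a barrier in electronic energy above the reactant at its lowest located minimum at B3LYP-D3(BJ)/def2-TZVP//B3LYP-D3(BJ)/def2-SVP in the gas phase that comes to 49.7 kcal/mol. The other functional in the set comes with two basis sets, and the first of them gives a barrier in electronic energy above the reactant at its lowest located minimum at ωB97X-D/6-311+G(d,p)//B3LYP-D3(BJ)/def2-SVP in the gas phase that comes to 58.0 kcal/mol. Its second basis set gives a barrier in electronic energy above the reactant at its lowest located minimum at ωB97X-D/def2-TZVP//B3LYP-D3(BJ)/def2-SVP in the gas phase that comes to 57.8 kcal/mol.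

Now the two sides of the step, in the same order of levels. With the ketone on one side and carbon monoxide and the diene on the other, the calculation has a 31.8 kcal/mol reaction energy in electronic energy between the separate, relaxed molecules of the two sides at B3LYP-D3(BJ)/def2-SVP in the gas phase. Leaving the dispersion term out gives a 29.0 kcal/mol reaction energy in electronic energy between the separate, relaxed molecules of the two sides at B3LYP/def2-SVP//B3LYP-D3(BJ)/def2-SVP in the gas phase. The two other basis sets with the dispersion term give a 32.1 kcal/mol reaction energy in electronic energy between the separate, relaxed molecules of the two sides at B3LYP-D3(BJ)/6-31G(d)//B3LYP-D3(BJ)/def2-SVP in the gas phase and a 26.2 kcal/mol reaction energy in electronic energy between the separate, relaxed molecules of the two sides at B3LYP-D3(BJ)/def2-TZVP//B3LYP-D3(BJ)/def2-SVP in the gas phase. The other functional gives a 31.6 kcal/mol reaction energy in electronic energy between the separate, relaxed molecules of the two sides at ωB97X-D/6-311+G(d,p)//B3LYP-D3(BJ)/def2-SVP in the gas phase and a 30.8 kcal/mol reaction energy in electronic energy between the separate, relaxed molecules of the two sides at ωB97X-D/def2-TZVP//B3LYP-D3(BJ)/def2-SVP in the gas phase.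

Next come the shifts of the barrier, again in that order, beginning with the dispersion term. At B3LYP-D3(BJ)/def2-SVP, in electronic energy, the D3(BJ) dispersion term moves the barrier, counted from the reactant at its lowest located minimum, by 0.9 kcal/mol, which counts as about the same. Then the basis sets: set against B3LYP-D3(BJ)/def2-SVP, B3LYP-D3(BJ)/6-31G(d)//B3LYP-D3(BJ)/def2-SVP lowers the barrier, counted from the reactant at its lowest located minimum, by 1.6 kcal/mol, both in electronic energy in the gas phase. For the second basis set, set against B3LYP-D3(BJ)/def2-SVP, B3LYP-D3(BJ)/def2-TZVP//B3LYP-D3(BJ)/def2-SVP lowers the barrier, counted from the reactant at its lowest located minimum, by 3.5 kcal/mol, both in electronic energy in the gas phase. On the other functional, set against B3LYP-D3(BJ)/def2-SVP, ωB97X-D/6-311+G(d,p)//B3LYP-D3(BJ)/def2-SVP raises the barrier, counted from the reactant at its lowest located minimum, by 4.9 kcal/mol, both in electronic energy in the gas phase. And with its second basis set, set against B3LYP-D3(BJ)/def2-SVP, ωB97X-D/def2-TZVP//B3LYP-D3(BJ)/def2-SVP raises the barrier, counted from the reactant at its lowest located minimum, by 4.6 kcal/mol, both in electronic energy in the gas phase.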